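Look first at the ring of six atoms in which the bonds change. Four of them come from the diene `Cl/[CH:1]=[CH:4]/[CH:7]=[CH2:3]`: C1, C4, C7 and C3. Two come from the alkene `COC(=O)[C:9](F)=[CH2:6]`: C9 and C6. What do the labels tell you? C1 carries the chlorine, and C3 is the methylene end of the diene. C9 carries the fluorine and the ester group, and C6 is the methylene end of the alkene.

What has to happen whichever way the molecules meet? Two new bonds form between them. C7-C4 rises to a double bond. C3-C7 drops to a single bond, C4-C1 drops to a single bond, and C9-C6 drops to a single bond.

Where, then, is the fork? It lies in which ends meet. In the meta pair, C3-C9 and C1-C6 form, and in the product C6 stands between the carbon with the chlorine and the carbon with the fluorine. In the ortho pair, C3-C6 and C1-C9 form, and those two substituted carbons end up bonded to each other. Each pair then divides by name, into endo and exo, with the same bonds made on both paths and a different stereochemistry drawn in the product. The endo meta path leads to `COC(=O)[C@@]1(F)CC=C[C@@H](Cl)C1` and the exo meta path to `COC(=O)[C@@]1(F)CC=C[C@H](Cl)C1`. The exo ortho path leads to `COC(=O)[C@]1(F)CCC=C[C@H]1Cl` and the endo ortho path to `COC(=O)[C@@]1(F)CCC=C[C@H]1Cl`. In all four transition states, the ester carbonyl group is s-cis to the reacting C9-C6 double bond.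

Three things stay open. How far has each new bond come at its transition state? How high is each barrier? And do the names meta, ortho, endo and exo separate those barriers?

To follow the bonds you need two terms: bond orders are Wiberg bond orders in the IAO basis and charges are IAO charges, at B3LYP-D3(BJ)/def2-SVP. Start with the endo meta path. In the calculation, C3-C9 stands at 27% of its change in bond order at the transition state of the endo meta path, and C1-C6 stands at 41% of its change in bond order. Now turn to the exo meta path, which makes the same two bonds. Here C3-C9 stands at 29% of its change in bond order at the transition state of the exo meta path, and C1-C6 stands at 41% of its change in bond order. Next comes the exo ortho path, with its own pair of new bonds: C3-C6 stands at 46% of its change in bond order at the transition state of the exo ortho path, and C1-C9 stands at 23% of its change in bond order. On the endo ortho path, C3-C6 stands at 48% of its change in bond order at the transition state of the endo ortho path, and C1-C9 stands at 22% of its change in bond order.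

That leaves the barriers. How high are they? You need one convention here: what follows is electronic energy at ωB97M-V/def2-TZVP on geometries from B3LYP-D3(BJ)/def2-SVP in the gas phase wherever nothing else is named, with each barrier counted from the separated molecules. Set side by side, in rising order of the barrier in electronic energy above the separated molecules at ωB97M-V/def2-TZVP//B3LYP-D3(BJ)/def2-SVP in the gas phase: the exo ortho path, 18.3 kcal/mol, and the endo ortho path, 18.6 kcal/mol, and the exo meta path, 19.1 kcal/mol, and the endo meta path, 19.2 kcal/mol, about the same. The four barriers span a range of 0.9 kcal/mol between the lowest and the highest value of the barrier in electronic energy above the separated molecules at ωB97M-V/def2-TZVP//B3LYP-D3(BJ)/def2-SVP in the gas phase in the series. Take the ortho pair alone: the barrier in electronic energy above the separated molecules at ωB97M-V/def2-TZVP//B3LYP-D3(BJ)/def2-SVP in the gas phase of the exo ortho path and that of the endo ortho path lie 0.3 kcal/mol apart, which counts as about the same. For those two paths, the exo ortho path and the endo ortho path lie too close to name a winner. Between the two exo paths, the barrier in electronic energy above the separated molecules at ωB97M-V/def2-TZVP//B3LYP-D3(BJ)/def2-SVP in the gas phase of the exo ortho path and that of the exo meta path lie 0.8 kcal/mol apart, which counts as about the same.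

Now look inside the transition states, one question at a time. Where do they stand along the path? The transition state is early in all four paths. Which new bond has come further in the ortho pair? At the transition state of the endo ortho path, C3-C6 is further along than C1-C9, and at the transition state of the exo ortho path, C1-C9 is less advanced than C3-C6.

What charge does the carbon with the chlorine carry? In rising order of the charge on C1 at the transition state: the endo ortho path, -0.15 e, and the exo ortho path, -0.15 e, about the same; the endo meta path, -0.11 e, and the exo meta path, -0.11 e, about the same. And the two carbons of the alkene? The exo meta path shows a charge of 0.23 e on C9 at the transition state of the exo meta path and a charge of -0.29 e on C6. The exo ortho path shows a charge of 0.22 e on C9 at the transition state of the exo ortho path and a charge of -0.28 e on C6.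

What about the product side? In rising order of the reaction energy in electronic energy between the separate, relaxed molecules of the two sides at ωB97M-V/def2-TZVP//B3LYP-D3(BJ)/def2-SVP in the gas phase: the endo meta path, -49.3 kcal/mol, and the exo meta path, -49.2 kcal/mol, and the endo ortho path, -48.7 kcal/mol, about the same; the exo ortho path, -47.4 kcal/mol.

Finally, hold the gaps you have seen beside the barriers at the level of the geometries. The exo ortho path has a 10.7 kcal/mol barrier in electronic energy above the separated molecules at B3LYP-D3(BJ)/def2-SVP in the gas phase on the exo ortho path. The endo ortho path shows a 10.2 kcal/mol barrier in electronic energy above the separated molecules at B3LYP-D3(BJ)/def2-SVP in the gas phase on the endo ortho path. The exo meta path comes to a 12.8 kcal/mol barrier in electronic energy above the separated molecules at B3LYP-D3(BJ)/def2-SVP in the gas phase on the exo meta path. The endo meta path has a 12.1 kcal/mol barrier in electronic energy above the separated molecules at B3LYP-D3(BJ)/def2-SVP in the gas phase on the endo meta path.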